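`C[CH2:7][S:6][S@@:9](c1ccc(Br)cc1)=[O:2]`

On the left of the drawing, S9 carries the oxygen O2 and a bromophenyl ring, and it is joined to S6. S6 in turn bears C7, a carbon with a methyl group and the hydrogen H7. Drawn in full, the reaction is `C[CH2:7][S:6][S@@:9](c1ccc(Br)cc1)=[O:2]>>C[CH:7]=[S:6].Brc1ccc([S:9][OH:2])cc1`. As drawn, from left to right, this step is a syn elimination of a thiosulfinate over five centres, giving a thiocarbonyl compound and a sulfenic acid.

Which bonds change? As drawn, H7-O2 forms, while H7-C7 and S6-S9 break in the same step. C7-S6 rises to a double bond, and S9-O2 drops to a single bond.

How high should the barrier be? The forecaster pictured a cyclic, fairly organised transition state that would be not very polar. It reasoned that the sulfur-sulfur bond should be considerably weaker than a carbon-sulfur bond, which would ease the bond breaking. It thought the carbon-hydrogen bond next to sulfur should be somewhat activated.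

And where should the step end? The forecaster reasoned that a strong carbon-hydrogen bond and a sulfur-sulfur bond would be traded for an oxygen-hydrogen bond and a carbon-sulfur pi bond. It expected that pi bond to be weak because of poor overlap between carbon and sulfur. It judged that the thiocarbonyl product would be a high-energy species. The forecaster concluded that the step should be clearly uphill on the electronic surface.

For everything that comes next, the level is ωB97M-V/def2-TZVP//B3LYP-D3(BJ)/def2-SVP in the gas phase, the energies are given in electronic energy and a barrier is counted from the reactant at its lowest located minimum, unless something else is named.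

What does the saddle point cost? The calculation finds a 29.6 kcal/mol barrier in electronic energy above the reactant at its lowest located minimum at ωB97M-V/def2-TZVP//B3LYP-D3(BJ)/def2-SVP in the gas phase. The blind forecast of 28.0 kcal/mol for the barrier in electronic energy above the reactant at its lowest located minimum at ωB97M-V/def2-TZVP//B3LYP-D3(BJ)/def2-SVP in the gas phase was 1.6 kcal/mol too low, which counts as a hit.

How does that figure move with the kind of energy? Zero-point energy comes next, with a 25.8 kcal/mol barrier in electronic energy with zero-point energy above the reactant at its lowest located minimum at ωB97M-V/def2-TZVP//B3LYP-D3(BJ)/def2-SVP in the gas phase. Enthalpy brings a 25.6 kcal/mol barrier in enthalpy above the reactant at its lowest located minimum at ωB97M-V/def2-TZVP//B3LYP-D3(BJ)/def2-SVP in the gas phase. The harmonic treatment of free energy gives a 25.8 kcal/mol barrier in free energy (harmonic, 1 atm) above the reactant at its lowest located minimum at ωB97M-V/def2-TZVP//B3LYP-D3(BJ)/def2-SVP in the gas phase.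

The treatment of low modes after Grimme places the entropy of each vibration between that of a harmonic oscillator and that of a free rotor, closer to the rotor the softer the vibration, and it leaves zero-point energy and enthalpy harmonic. With that treatment the calculation arrives at a 25.9 kcal/mol barrier in free energy (low modes after Grimme, 1 atm) above the reactant at its lowest located minimum at ωB97M-V/def2-TZVP//B3LYP-D3(BJ)/def2-SVP in the gas phase. A change of standard state brings a 25.8 kcal/mol barrier in free energy (harmonic, 1 M) above the reactant at its lowest located minimum at ωB97M-V/def2-TZVP//B3LYP-D3(BJ)/def2-SVP in the gas phase and a 25.9 kcal/mol barrier in free energy (low modes after Grimme, 1 M) above the reactant at its lowest located minimum at ωB97M-V/def2-TZVP//B3LYP-D3(BJ)/def2-SVP in the gas phase.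

Where does the step lead? The path ends with a 10.9 kcal/mol reaction energy in electronic energy between the minima at the two ends of the path at ωB97M-V/def2-TZVP//B3LYP-D3(BJ)/def2-SVP in the gas phase. Beside it stands a 1.8 kcal/mol reaction energy in electronic energy between the minima at the two ends of the path at B3LYP-D3(BJ)/def2-SVP in the gas phase. Last comes a 20.4 kcal/mol reaction energy in electronic energy between the separate, relaxed molecules of the two sides at ωB97M-V/def2-TZVP//B3LYP-D3(BJ)/def2-SVP in the gas phase. The blind forecast of 14.0 kcal/mol for the reaction energy in electronic energy between the separate, relaxed molecules of the two sides at ωB97M-V/def2-TZVP//B3LYP-D3(BJ)/def2-SVP in the gas phase was 6.4 kcal/mol too low.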